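The bonds to make and break sit in `Brc1ccc(/[N:7]=[CH:9]/[O:5][c:8]2ccccc2)cc1>>Brc1ccc([N:7]([CH:9]=[O:5])[c:8]2ccccc2)cc1`: C8-N7 forms and C8-O5 breaks. The step drawn here, read from left to right, is a Chapman rearrangement. On the left stands `Brc1ccc(/[N:7]=[CH:9]/[O:5][c:8]2ccccc2)cc1`, an aryl imidate. Its chain runs from a bromophenyl ring through N7, C9 and O5 to a phenyl ring. N7 carries the bromophenyl ring by a single bond and is joined to C9 by a double bond. C9 bears one hydrogen, and its third partner is O5. O5 is a bridging oxygen with two single bonds, one to C9 and one to C8. C8 is a ring carbon of the phenyl ring, a six-membered ring, and it bears no hydrogen. In the bromophenyl ring the bromine stands on the carbon opposite the one bonded to N7. On the right stands `Brc1ccc([N:7]([CH:9]=[O:5])[c:8]2ccccc2)cc1`, a formamide whose nitrogen bears two aryl rings. The two sides are isomers. C8 passes from O5 to N7, and the phenyl ring goes with it. O5-C9 rises to a double bond, and C9-N7 drops to a single bond. N7 has three single bonds on this side, to the bromophenyl ring, to C8 and to C9. O5 is a terminal carbonyl oxygen on C9, with no bond to either ring. The geometries come from B3LYP-D3(BJ)/def2-SVP and stay the same at both levels; by reaction energy is meant the difference between the reactant and the product, each at its lowest located minimum; all energies are electronic energies in the gas phase. For this step the calculation gives a reaction energy of -16.3 kcal/mol at M06-2X/def2-TZVP and of -17.7 kcal/mol at ωB97M-V/def2-TZVP; the shift is -1.4 kcal/mol. Over 151 counted steps of this class, the median shift is -1.2 kcal/mol, with eight of ten between -1.7 kcal/mol and -0.7 kcal/mol; this step, one of those counted, lies inside that span. For a further step of this class, its reaction energy at M06-2X/def2-TZVP less 1.2 kcal/mol stands for the one at ωB97M-V/def2-TZVP, usually to within 0.5 kcal/mol (how far the span above reaches from its median); that margin is on the change of level alone. For this step the rule yields -16.3 kcal/mol less 1.2 kcal/mol, that is -17.5 kcal/mol; the value computed at ωB97M-V/def2-TZVP is -17.7 kcal/mol; 0.2 kcal/mol apart, inside the margin.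

How often such an estimate holds was counted on some computed cases of the class; for further cases it may hold less often.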